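Which bonds have to change in `C=CC[N:4]=[N+:9]=[N-:3].NC(=O)[CH:2]=[CH2:8]>>C=CC[N:4]1[N:9]=[N:3][CH2:8][C@@H:2]1C(N)=O`, and how high is the barrier of this step?

Two bonds have to be made, N4-C2 and N3-C8, and two drawn double bonds, N4-N9 and C2-C8, each drop to a single bond. The step drawn here, read from left to right, is a 1,3-dipolar cycloaddition of an azide to an alkene.

Start with the azide, `C=CC[N:4]=[N+:9]=[N-:3]`, which is allyl azide. Its three nitrogens form an unbranched chain: N4 carries the allyl group, N9 stands in the middle with the formal positive charge, and N3 stands at the end with the formal negative charge. N4 and N9 are joined by a double bond, and so are N9 and N3. The other molecule, `[CH2:8]=[CH:2]C(N)=O`, is acrylamide. Its carbon-carbon double bond runs between C2 and C8. C2 bears one hydrogen and the carboxamide group, joined through the carbonyl carbon; C8 is the methylene end, with two hydrogens.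

Now read the two molecules against each other. N4, the nitrogen with the allyl group, bonds to C2, the carbon with the carboxamide group; N3, the nitrogen with no substituent, bonds to C8. The allyl group's own double bond has no label and is drawn unchanged on both sides, and the carboxamide group is drawn unchanged too.

The product, `C=CC[N:4]1[N:9]=[N:3][CH2:8][C@@H:2]1C(N)=O`, holds a new ring of five atoms, in the order N4, N9, N3, C8, C2. N9-N3 is drawn as a double bond on both sides of the reaction, and the formal charges are gone. N4 now bears the allyl group, N9 and C2; C8 is a methylene group between N3 and C2; and C2, with its hydrogen, carboxamide group, N4 and C8, is a stereocentre, drawn as one configuration.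

Both barriers are electronic energies in the gas phase, counted from the separated molecules, on geometries from B3LYP-D3(BJ)/def2-SVP. Between B3LYP-D3(BJ)/def2-SVP and B3LYP-D3(BJ)/def2-TZVP this step's barrier moves by +5.4 kcal/mol: from 11.0 kcal/mol to 16.4 kcal/mol. Its class, 443 steps computed alike, has a median of +4.2 kcal/mol for that change, with eight of ten from +3.4 kcal/mol to +5.3 kcal/mol: this step lies over the upper end of that span. Add the class's median to a barrier at B3LYP-D3(BJ)/def2-SVP: in eight of ten or more of these steps the sum lay within 1.1 kcal/mol of the barrier at B3LYP-D3(BJ)/def2-TZVP; on a next step of the class allow for as much. On this step itself 11.0 kcal/mol with the median added gives 15.2 kcal/mol, 1.2 kcal/mol from the 16.4 kcal/mol at B3LYP-D3(BJ)/def2-TZVP: outside that allowance.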